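Along the nitrogen chain of `C/[N:5]=[N+:1](\C)[N-:3]C1CC1`, N5 carries a methyl group and is drawn double-bonded to N1. N1 carries another methyl group and the formal positive charge, and N3 carries the formal negative charge and a cyclopropyl ring. The other molecule, `C1C[CH:4]=[CH:6]O1`, is a five-membered ring: C6 of its double bond stands on the ring oxygen, and C4 stands on a ring methylene.

The whole step is `C/[N:5]=[N+:1](\C)[N-:3]C1CC1.C1C[CH:4]=[CH:6]O1>>C[N:5]1[N:1](C)[N:3](C2CC2)[C@@H:4]2CCO[C@H:6]12`.

As drawn, from left to right, this step is a 1,3-dipolar cycloaddition of an azimine to an alkene.

Two new bonds close, N5-C6 and N3-C4. N5-N1 drops to a single bond, and C6-C4 drops to a single bond. The product holds a new ring of five atoms, made of the three nitrogens with C4 and C6, fused to the oxygen ring. At the saddle point the reacting atoms form a ring of five atoms, in the exo arrangement.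

The saddle point and the minima on both sides were optimised at B3LYP-D3(BJ)/def2-SVP, and every other level in this account is a single point on those geometries. How high is the barrier at the level that located these structures, and what energy separates the two sides of the step? The level is B3LYP-D3(BJ)/def2-SVP in the gas phase and the energies are given in electronic energy, unless something else is named; a barrier is counted from the separated molecules. The calculation gives a barrier of 13.0 kcal/mol in electronic energy above the separated molecules at B3LYP-D3(BJ)/def2-SVP in the gas phase. For the two sides of the step, it finds a reaction energy of -37.8 kcal/mol in electronic energy between the separate, relaxed molecules of the two sides at B3LYP-D3(BJ)/def2-SVP in the gas phase.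

What does PBE0-D3(BJ)/def2-SVP make of the same structures? Its single points yield a barrier of 12.3 kcal/mol in electronic energy above the separated molecules at PBE0-D3(BJ)/def2-SVP//B3LYP-D3(BJ)/def2-SVP in the gas phase. Set against B3LYP-D3(BJ)/def2-SVP, PBE0-D3(BJ)/def2-SVP//B3LYP-D3(BJ)/def2-SVP moves the barrier, counted from the separated molecules, by 0.7 kcal/mol, which counts as about the same, both in electronic energy in the gas phase. On the two sides of the step, this level gives a reaction energy of -45.1 kcal/mol in electronic energy between the separate, relaxed molecules of the two sides at PBE0-D3(BJ)/def2-SVP//B3LYP-D3(BJ)/def2-SVP in the gas phase.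

The next question concerns ωB97X-D/def2-SVP: how far does its barrier stand from that of the optimisation level? Here the step has a barrier of 15.5 kcal/mol in electronic energy above the separated molecules at ωB97X-D/def2-SVP//B3LYP-D3(BJ)/def2-SVP in the gas phase. Set against B3LYP-D3(BJ)/def2-SVP, ωB97X-D/def2-SVP//B3LYP-D3(BJ)/def2-SVP raises the barrier, counted from the separated molecules, by 2.5 kcal/mol, both in electronic energy in the gas phase. The two sides are separated by a reaction energy of -46.7 kcal/mol in electronic energy between the separate, relaxed molecules of the two sides at ωB97X-D/def2-SVP//B3LYP-D3(BJ)/def2-SVP in the gas phase.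

What remains is the basis set, with ωB97X-D/def2-TZVP as the last level to ask about. Its single points come to a barrier of 20.2 kcal/mol in electronic energy above the separated molecules at ωB97X-D/def2-TZVP//B3LYP-D3(BJ)/def2-SVP in the gas phase. Set against B3LYP-D3(BJ)/def2-SVP, ωB97X-D/def2-TZVP//B3LYP-D3(BJ)/def2-SVP raises the barrier, counted from the separated molecules, by 7.2 kcal/mol, both in electronic energy in the gas phase. For the two sides of the step, the calculation closes with a reaction energy of -38.3 kcal/mol in electronic energy between the separate, relaxed molecules of the two sides at ωB97X-D/def2-TZVP//B3LYP-D3(BJ)/def2-SVP in the gas phase.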